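`CC[S@@:6]([CH2:5][CH3:1])=[N:9]C(=O)c1cccc(F)c1`

H1-N9 to make, H1-C1 and C5-S6 to break: you can find all three bonds in this reaction, `CC[S@@:6]([CH2:5][CH3:1])=[N:9]C(=O)c1cccc(F)c1>>[CH2:1]=[CH2:5].CC[S:6][NH:9]C(=O)c1cccc(F)c1`. The step drawn here, read from left to right, is a syn elimination of a sulfilimine over five centres, the nitrogen taking the beta hydrogen, giving an alkene and a sulfenamide. What are you looking at on the left? The one reactant is the sulfilimine, and the atom to start from is S6. You see three groups on that sulfur: an ethyl group attached through C5, another ethyl group, and N9, joined to S6 by a double bond as drawn. Which ethyl group reacts? The labelled one, with C5 as its methylene carbon and C1 as its methyl carbon, and H1 is one of the three hydrogens on C1. Now take N9. It carries no hydrogen in the reactant; its other partner is the carbonyl carbon of a benzoyl group, and the benzene ring of that group has a fluorine meta to the carbonyl. What happens to H1? It leaves C1 and passes to N9: H1-C1 breaks and H1-N9 forms. C5-S6 breaks as well, and C5 parts from sulfur with its two hydrogens. C1-C5 rises to a double bond, and that gives you one product, ethene, with two hydrogens on each carbon. What is the other product? It is the sulfenamide, where S6 has two neighbours, the other ethyl group and N9, and the sulfur-nitrogen link is drawn single. N9 now bears the former H1 and the benzoyl group. Nothing was optimised in a solvent model: the gas-phase geometries are kept, and the energy in such a model is computed on them as they are; as its zero a barrier has the reactant at its lowest located minimum; one level serves throughout, B3LYP-D3(BJ)/def2-SVP, and the energies are electronic. This step's barrier is 26.2 kcal/mol in the gas phase and 28.3 kcal/mol in a conductor-like polarizable continuum model of acetonitrile, and the shift is +2.1 kcal/mol. Looking at all 75 counted steps of this class, the median shift of the barrier is +3.2 kcal/mol; eight of ten lie between +1.2 kcal/mol and +4.6 kcal/mol; this step, itself counted, lies within that span. With a further step of the class in view, the estimate of the barrier in the conductor-like model of acetonitrile is the value in the gas phase plus 3.2 kcal/mol; that estimate has a margin of 2.0 kcal/mol, the farthest that the span runs from its median; what the margin covers is the shift's spread among the counted steps, not a model's error; the margin of this class is larger than half of its median shift (2.0 kcal/mol against 3.2 kcal/mol): in eight of ten counted steps the barrier shifts the same way, by +1.2 kcal/mol at one end and +4.6 kcal/mol at the other. With this step's own numbers the rule reads 26.2 kcal/mol plus 3.2 kcal/mol, or 29.4 kcal/mol; the barrier computed in the conductor-like model of acetonitrile is 28.3 kcal/mol; the two lie 1.1 kcal/mol apart, inside the margin; with nothing added the gap would be 2.1 kcal/mol. With the geometries unchanged, a better level, ωB97M-V/def2-TZVP, gives this step a gas-phase barrier of 36.4 kcal/mol.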